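`C[C:2](=[O:5])[O:3][CH2:4][CH2:6]c1ccncc1`

H6-O5 has to be made, and H6-C6 and C4-O3 have to be broken, in `C[C:2](=[O:5])[O:3][CH2:4][CH2:6]c1ccncc1>>C[C:2]([OH:5])=[O:3].c1cc([CH:6]=[CH2:4])ccn1`. As drawn, from left to right, this step is an ester pyrolysis (syn elimination of an acid from a carboxylic or carbonic ester).

On the left stands one molecule, `C[C:2](=[O:5])[O:3][CH2:4][CH2:6]c1ccncc1`, the acetate ester of a pyridylethanol. It has a methyl group on the carbonyl carbon C2, the carbonyl oxygen O5, the ester oxygen O3, and then a two-carbon chain, C4 and C6, that ends on the pyridine ring. On the right stand two molecules: acetic acid, `C[C:2](=[O:3])[OH:5]`, and a vinylpyridine, `[CH2:4]=[CH:6]c1ccncc1`. H6 starts on C6 and passes to O5, which becomes the hydroxyl oxygen of the acid. C2-O5 drops to a single bond. C4-O3 is lost, O3-C2 rises to a double bond, and O3 ends up as the carbonyl oxygen of the acid. C6-C4 rises to a double bond, the vinyl group of the product. C4 is a methylene carbon, bonded to O3 and C6 and carrying two hydrogens. C6 is a methylene carbon too: besides H6 it carries one further hydrogen, and it is bonded to the ring carbon para to the ring nitrogen.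

All energies are electronic energies in the gas phase; only the level of the energy changes: the geometries are those of B3LYP-D3(BJ)/def2-SVP; a reaction energy is the difference between the separate, relaxed molecules of the two sides. At B3LYP-D3(BJ)/def2-SVP this step's reaction energy is 18.1 kcal/mol; at ωB97M-V/def2-TZVP it is 16.4 kcal/mol, a shift of -1.7 kcal/mol. Over 220 counted steps of this class, the median shift is -2.0 kcal/mol and eight of ten fall between -3.3 kcal/mol and -0.9 kcal/mol; this step is among those counted and lies inside that span. For a further step of this class, the class's rule gives its reaction energy at ωB97M-V/def2-TZVP as the one at B3LYP-D3(BJ)/def2-SVP less 2.0 kcal/mol, give or take 1.3 kcal/mol (how far the span above reaches from its median); what the margin covers is the shift's spread among the counted steps, not the error of either level. For this step the rule yields 18.1 kcal/mol less 2.0 kcal/mol, that is 16.1 kcal/mol; the value computed at ωB97M-V/def2-TZVP is 16.4 kcal/mol; 0.3 kcal/mol apart, inside the margin.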